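`Fc1ccc(CNc2ccc([CH:8]=[O:5])nc2)cc1.[MnH:7]<-1<-2(<-[C-]#[O+])(<-[C-]#[O+])<-[P:6](C)(C)CC[NH:4]2CC[P:1]1(C)C`

The organic partner is a pyridine aldehyde: its formyl group, C8 carrying O5 as the carbonyl oxygen, is bound to the ring carbon next to the pyridine nitrogen, and another ring carbon bears a secondary amine that ends in a fluorobenzyl group. The drawing gives this aldehyde no bond to the metal complex, which is a manganese hydride with H7 on Mn7 and H4 on the amine nitrogen N4. The step, from aldehyde and manganese hydride to manganese cation and alkoxide, reads:

`Fc1ccc(CNc2ccc([CH:8]=[O:5])nc2)cc1.[MnH:7]<-1<-2(<-[C-]#[O+])(<-[C-]#[O+])<-[P:6](C)(C)CC[NH:4]2CC[P:1]1(C)C>>[Mn+:7]<-1<-2(<-[C-]#[O+])(<-[C-]#[O+])<-[P:6](CC[NH:4]2CC[P:1]1(C)C)(C)C.Fc1ccc(CNc2ccc([CH2:8][O-:5])nc2)cc1`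

Behind both geometries and energies stands the neural network potential OrbMol v2. In the starting complex Mn7 carries two carbon monoxide ligands and an amine pincer with two dimethylphosphino arms. P1 and P6 are the phosphorus atoms of those arms, and N4 stands between them. At the start the two molecules make up a single complex, and the complex was computed as a singlet at all three points. As drawn, the step is a hydride transfer from manganese to a carbonyl carbon, which gives an ion pair. In the drawing, the fluorobenzyl amine and the pyridine ring take no part, and both carbonyl ligands stay on the metal. As the drawing has it, C8-H7 forms while Mn7-H7 breaks.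

The drawing leaves some matters open. How far has H7 travelled at the top of the barrier? Does the pincer keep its hold on Mn7 during the transfer? Does O5 find a partner on the way? Does H7 part entirely from Mn7 at the end?

Bond lengths at the start and the end are left out, as too few were checked. The account therefore starts with the transfer itself. Mn7-H7 is 1.69 Å at the top of the barrier, and at the top of the barrier C8-H7 stands at 1.65 Å. O5-C8 reads 1.24 Å at the top of the barrier, and O5···H4 is 1.89 Å at the top of the barrier. At the top of the barrier N4-H4 stands at 1.03 Å. Mn7-N4 is 2.14 Å at the top of the barrier. Mn7-P6 is 2.25 Å at the top of the barrier, and at the top of the barrier Mn7-P1 is 2.23 Å.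

Now the final form, where C8 has become the carbon of an alkoxide and O5 carries the negative charge. The step ends at an ion pair, in which O5 is held by H4 on N4. At the end H7 still bridges to Mn7, a contact that is not drawn.

What does the whole step cost, and which side of it lies lower? OrbMol v2 approximates ωB97M-V/def2-TZVPD; a small network taught at that level on like steps corrected the electronic energies. Electronic energies include no zero-point energy, while a hydrogen moves in this step. The scale is gas-phase electronic energy, from the starting form. The transfer has a barrier of 4.8 kcal/mol. The start is one located arrangement of the partners, in one conformer, which need not be the lowest. The end minus the start is -0.3 kcal/mol, too little to call one the lower.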